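`CC(C)/[CH:1]=[S+:4]/[O-:8].C[C:5](C(F)(F)F)=[CH2:6]`

What does exchanging the ethyl group on C5 for a trifluoromethyl group do to the barrier and the transition state of this cycloaddition? The answer starts from the drawn reaction of the trifluoromethyl member, `CC(C)/[CH:1]=[S+:4]/[O-:8].C[C:5](C(F)(F)F)=[CH2:6]>>CC(C)[C@H:1]1[S:4][O:8][CH2:6][C@@:5]1(C)C(F)(F)F`. The dipole `CC(C)/[CH:1]=[S+:4]/[O-:8]` has an isopropyl group and a hydrogen on C1, and S4 stands between C1 and O8. The alkene `[CH2:6]=[C:5](C)C(F)(F)F` has a methyl group and the trifluoromethyl group on C5, while C6 is a bare methylene end. The ethyl member uses the same dipole with `[CH2:6]=[C:5](C)CC`, which has an ethyl group in that place. The varied group stands directly on C5, an atom of the new C1-C5 bond. Two bonds form, C1-C5 and O8-C6, and they close a ring of five atoms. Both members react by the exo path. Endo and exo go by the alkene's methyl group here, and not by the group that is varied.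

The forecaster reasoned that the electronic match should decide this pair. The forecaster expected O8 to push electrons into the alkene as the nucleophilic end of the dipole. A trifluoromethyl group should pull electron density out of the double bond and make C6 a better acceptor for O8. An ethyl group would donate weakly and make the alkene a poorer partner. The forecaster expected the trifluoromethyl member to have the lower barrier, and it guessed a size for the gap.

What follows is electronic energy at ωB97M-V/def2-TZVP on geometries from B3LYP-D3(BJ)/def2-SVP in the gas phase wherever nothing else is named, with each barrier counted from the separated molecules. The blind forecast that the trifluoromethyl member would have the lower barrier holds: the barrier in electronic energy above the separated molecules at ωB97M-V/def2-TZVP//B3LYP-D3(BJ)/def2-SVP in the gas phase for the trifluoromethyl member, 21.0 kcal/mol, is lower than that for the ethyl member, 24.1 kcal/mol. As a single figure, the barrier in electronic energy above the separated molecules at ωB97M-V/def2-TZVP//B3LYP-D3(BJ)/def2-SVP in the gas phase of the trifluoromethyl member lies 3.1 kcal/mol below that of the ethyl member. For that figure, the blind forecast of 2.5 kcal/mol for the gap by which the trifluoromethyl member would lie below the other, both barriers taken in electronic energy above the separated molecules at ωB97M-V/def2-TZVP//B3LYP-D3(BJ)/def2-SVP in the gas phase, came out 0.6 kcal/mol too small, which counts as a hit.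

Next come the two transition states. Charges are IAO charges and bond orders are Wiberg bond orders in the IAO basis, at B3LYP-D3(BJ)/def2-SVP. The transition state is early in both members. The varied group stands on C5. The bond to look at here is C1-C5. C1-C5 at the transition state of the trifluoromethyl member, 2.33 Å, is longer than that bond at the transition state of the ethyl member, 2.26 Å. The other new bond is O8-C6. O8-C6 at the transition state of the ethyl member, 2.08 Å, is longer than that bond at the transition state of the trifluoromethyl member, 1.99 Å. C1-C5 and O8-C6 are about equally far along at the transition state of the ethyl member.

The charges on the three carbon atoms of the new bonds come next. The charge on C5 at the transition state of the ethyl member, -0.01 e, is more positive than that at the transition state of the trifluoromethyl member, -0.10 e. At the methylene end, the charge on C6 at the transition state of the trifluoromethyl member, -0.16 e, is more positive than that at the transition state of the ethyl member, -0.19 e. On the dipole's carbon, the charge on C1 at the transition state of the ethyl member, -0.28 e, and that at the transition state of the trifluoromethyl member, -0.26 e, are about the same.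

The step ends at the closed ring. The reaction energy in electronic energy between the separate, relaxed molecules of the two sides at ωB97M-V/def2-TZVP//B3LYP-D3(BJ)/def2-SVP in the gas phase for the ethyl member, -31.3 kcal/mol, and that for the trifluoromethyl member, -30.8 kcal/mol, are about the same.

Which distance at the transition state goes along with the barrier in this pair?

In this pair the lower barrier in electronic energy above the separated molecules at ωB97M-V/def2-TZVP//B3LYP-D3(BJ)/def2-SVP in the gas phase goes with the shorter O8-C6 distance at the transition state.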